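Look at what sits on the reacting atoms in the drawing: `[CH:6]#[N+:9][CH2-:1].C1CC1[N:5]=[CH2:4]>>C1CC1[N:5]1[CH2:1][N:9]=[CH:6][CH2:4]1`. In the imine, N5 carries the cyclopropyl ring and C4 is a methylene end. In the other partner, N9 bears the formal positive charge, C1 is a methylene end with the formal negative charge, and C6 is a carbon with one hydrogen. The step drawn here, read from left to right, is a 1,3-dipolar cycloaddition of a nitrile ylide to an imine. Two bonds form, C6-C4 and C1-N5, while C4-N5 drops to a single bond and C6-N9 drops from a triple to a double bond. The product holds a five-membered ring.

What, then, do you call the barrier of this step? You have one saddle point, but which kind of energy do you quote, and from which zero do you count?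

Fix the convention: the level is ωB97M-V/def2-TZVP//B3LYP-D3(BJ)/def2-SVP in the gas phase and the energies are given in electronic energy, unless something else is named; a barrier is counted from the separated molecules. On that footing the step has an 8.3 kcal/mol barrier in electronic energy above the separated molecules at ωB97M-V/def2-TZVP//B3LYP-D3(BJ)/def2-SVP in the gas phase. What about zero-point energy? Next comes a 10.3 kcal/mol barrier in electronic energy with zero-point energy above the separated molecules at ωB97M-V/def2-TZVP//B3LYP-D3(BJ)/def2-SVP in the gas phase. And enthalpy? There you get a 9.4 kcal/mol barrier in enthalpy above the separated molecules at ωB97M-V/def2-TZVP//B3LYP-D3(BJ)/def2-SVP in the gas phase. Turn to free energy and you meet a 22.0 kcal/mol barrier in free energy (harmonic, 1 atm) above the separated molecules at ωB97M-V/def2-TZVP//B3LYP-D3(BJ)/def2-SVP in the gas phase.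

Low modes after Grimme means that each vibration's entropy lies between that of a harmonic oscillator and that of a free rotor, the softer vibration lying closer to the rotor, while zero-point energy and enthalpy stay harmonic. That treatment yields a 22.3 kcal/mol barrier in free energy (low modes after Grimme, 1 atm) above the separated molecules at ωB97M-V/def2-TZVP//B3LYP-D3(BJ)/def2-SVP in the gas phase. Now the standard state: the harmonic treatment yields a 20.1 kcal/mol barrier in free energy (harmonic, 1 M) above the separated molecules at ωB97M-V/def2-TZVP//B3LYP-D3(BJ)/def2-SVP in the gas phase. The treatment after Grimme yields a 20.4 kcal/mol barrier in free energy (low modes after Grimme, 1 M) above the separated molecules at ωB97M-V/def2-TZVP//B3LYP-D3(BJ)/def2-SVP in the gas phase.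

From where do you count? So far the zero was the separated molecules. The two partners also form a complex, and that is a second zero. From it the calculation finds a 9.4 kcal/mol barrier in electronic energy above the complex of the two partners at ωB97M-V/def2-TZVP//B3LYP-D3(BJ)/def2-SVP in the gas phase. In free energy, the same zero gives a 12.0 kcal/mol barrier in free energy (low modes after Grimme, 1 M) above the complex of the two partners at ωB97M-V/def2-TZVP//B3LYP-D3(BJ)/def2-SVP in the gas phase. How far apart do the two zeros lie? Counted from the complex of the two partners the barrier in electronic energy at B3LYP-D3(BJ)/def2-SVP in the gas phase is 2.6 kcal/mol higher than counted from the separated molecules. Keep basis-set superposition in mind: with a double-zeta basis, partners that sit close use each other's basis functions, so the complex and the saddle point both come out a few kcal/mol too low relative to the separated molecules.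

Where does the step lead? The path closes with a -55.9 kcal/mol reaction energy in electronic energy between the minima at the two ends of the path at B3LYP-D3(BJ)/def2-SVP in the gas phase. The same path carries a -62.9 kcal/mol reaction energy in electronic energy between the minima at the two ends of the path at ωB97M-V/def2-TZVP//B3LYP-D3(BJ)/def2-SVP in the gas phase.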